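At the reactant end of the path I have two separate molecules, with every bond still as drawn on the left. Written out with labels, the reaction is `C/[N+:6]([O-:5])=[CH:3]/c1cccs1.N#CC[C:4]#[CH:2]>>C[N:6]1[O:5][CH:2]=[C:4](CC#N)[C@H:3]1c1cccs1`. The step drawn here, read from left to right, is a 1,3-dipolar cycloaddition of a nitrone to an alkyne.

Start with the nitrone. N6 carries a methyl group and a formal positive charge, O5 sits on N6 with a formal negative charge, and N6 is double-bonded to C3. C3 holds one hydrogen and a thiophene ring. The alkyne is the simpler partner. C2 is its end carbon and keeps its hydrogen, C2 is tied to C4 by a triple bond, and C4 carries a methylene group with the cyano group on it.

Now read the labels across the arrow. The drawing pairs C3 with C4 and O5 with C2, so two bonds form: C3-C4 and O5-C2. C3-N6 drops to a single bond. C4-C2 is triple on the left and double on the right. The product as drawn has a five-membered ring holding one nitrogen, one oxygen and three carbons, and it carries no formal charges. In that ring, N6 keeps its methyl group, C3 keeps its hydrogen and the thiophene ring and is drawn as a stereocentre, and C4 keeps the methylene group with the cyano group. The thiophene ring and the cyano group look the same on both sides of the arrow.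

That much comes from the drawing alone. For the rest I turn to the calculation, where energies are given in electronic energy at B3LYP-D3(BJ)/def2-SVP in the gas phase and a barrier is counted from the complex of the two partners, unless something else is named. Charges are IAO charges and bond orders are Wiberg bond orders in the IAO basis.

Where on the path does the transition state lie? The transition state comes at 43% of the stretch of the path in which the bonds change. The atoms to look at there are C3 and C4, then O5 and C2: 43% of the way along the stretch of the path in which the bonds change, the electronic energy at B3LYP-D3(BJ)/def2-SVP in the gas phase lies 20.8 kcal/mol above the complex of the two partners; C3-C4 measures 2.22 Å (bond order 0.33), O5-C2 measures 1.99 Å (0.40).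

How high is the climb for someone planning this reaction? The calculation gives a barrier of 20.8 kcal/mol in electronic energy above the complex of the two partners at B3LYP-D3(BJ)/def2-SVP in the gas phase. Right beside it stands a barrier of 22.8 kcal/mol in electronic energy above the complex of the two partners at ωB97M-V/def2-TZVP//B3LYP-D3(BJ)/def2-SVP in the gas phase.

How far have the bond changes come at the transition state? Judged by how far the bond changes have come at the transition state, 35% on average (under 40% early, over 60% late), the transition state is early; the per cent of the stretch says where it lies on the way, which is another measure. Along the path the bonds change in one stage.

Then look again at C3-C4 and O5-C2, the two new bonds of the ring: 75% of the way along the stretch of the path in which the bonds change, the electronic energy at B3LYP-D3(BJ)/def2-SVP in the gas phase lies 1.9 kcal/mol above the complex of the two partners; C3-C4 measures 1.84 Å (bond order 0.75), O5-C2 measures 1.66 Å (0.81). The point at 75% of that stretch is not the path's end: its energy stands 36.5 kcal/mol above the minimum at the product end of the path. The whole step has a -34.6 kcal/mol reaction energy in electronic energy between the minima at the two ends of the path at B3LYP-D3(BJ)/def2-SVP in the gas phase.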